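`C=CCOC(=O)[CH:12]=[CH2:11].C[C:9](=[O:5])[O:3][OH:2]`
`C=CC(=O)OC[CH:4]=[CH2:1].C[C:9](=[O:5])[O:3][OH:2]`

What's drawn: `C=CCOC(=O)C=C` carries two double bonds, one at each end of an ester. On the acid side of the ester, C12 sits directly on the carbonyl carbon, and C11 is its bare methylene end. On the alcohol side, C4 sits on a methylene that leads to the ester oxygen, and C1 is again a bare methylene end. The other molecule is the peracid `C[C:9](=[O:5])[O:3][OH:2]`: O2 carries H2 and is bonded to O3, O3 is bonded to C9, and O5 is the carbonyl oxygen on C9.

The fork is a choice of double bond, with the same job done on the peracid each time. Path 1 goes to the allyl double bond: `C=CC(=O)OC[CH:4]=[CH2:1].C[C:9](=[O:5])[O:3][OH:2]>>C=CC(=O)OC[C@@H:4]1[CH2:1][O:2]1.C[C:9]([OH:5])=[O:3]`. Path 2 goes to the acrylate double bond: `C=CCOC(=O)[CH:12]=[CH2:11].C[C:9](=[O:5])[O:3][OH:2]>>C=CCOC(=O)[C@H:12]1[CH2:11][O:2]1.C[C:9]([OH:5])=[O:3]`. On path 1, C1-O2 and C4-O2 form and C1-C4 drops to a single bond. On path 2, C11-O2 and C12-O2 form and C12-C11 drops to a single bond. On both, O2-O3 and O2-H2 break, H2-O5 forms, O3-C9 rises to a double bond and C9-O5 drops to a single bond.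

The forecaster reasoned that both paths would be one kind of event, with the peracid as electrophile and the double bond as nucleophile. It reasoned that the barrier would follow how electron-rich the attacked double bond was. The forecaster judged that C1-C4 would behave as an ordinary unconjugated alkene, with the ester oxygen one carbon removed. The forecaster argued that the carbonyl next to C12 would drain electron density from C12-C11. It thought that this would slow electrophilic attack on that bond. The forecaster expected that path 1 would have the lower barrier. It also guessed a size for the gap between the two barriers.

Barriers are counted from the separated molecules; unless something else is named they are given in electronic energy, in the gas phase, at ωB97M-V/def2-TZVP//B3LYP-D3(BJ)/def2-SVP. The blind forecast that path 1 would have the lower barrier holds: the barrier in electronic energy above the separated molecules at ωB97M-V/def2-TZVP//B3LYP-D3(BJ)/def2-SVP in the gas phase on path 2, 28.1 kcal/mol, is higher than that on path 1, 24.8 kcal/mol. On the size of the gap, the blind forecast of 5.0 kcal/mol for the gap by which path 1 would lie below the other, both barriers taken in electronic energy above the separated molecules at ωB97M-V/def2-TZVP//B3LYP-D3(BJ)/def2-SVP in the gas phase, came out 1.7 kcal/mol too large, which counts as a hit. Path 1 is favoured over path 2, of the paths computed, and the barrier in electronic energy above the separated molecules at ωB97M-V/def2-TZVP//B3LYP-D3(BJ)/def2-SVP in the gas phase of path 2 lies 3.3 kcal/mol above that of path 1.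

Now the transition states, one path at a time. The charges are IAO charges and the bond orders are of Wiberg's kind, in the IAO basis, at B3LYP-D3(BJ)/def2-SVP. The transition state is early in both paths.

Start with the new bonds on C1 and C4: C1-O2 has covered 33% of the way to its product bond order at the transition state of path 1, and C4-O2 has covered 39% of the way to its product bond order. Then the peroxide link: at the transition state of path 1, C1-O2 is less advanced than O2-O3, and at the transition state of path 1, O2-O3 is further along than O2-H2. As for the migrating hydrogen, H2-O5 and O2-H2 are about equally far along at the transition state of path 1, and at the transition state of path 1, C1-O2 is further along than O2-H2.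

Path 2 next, with the new bonds on C12 and C11: C12-O2 has covered 31% of the way to its product bond order at the transition state of path 2, and C11-O2 has covered 45% of the way to its product bond order. The peroxide link on this path gives at the transition state of path 2, O2-O3 and C11-O2 are about equally far along. For H2, at the transition state of path 2, H2-O5 and O2-H2 are about equally far along, and at the transition state of path 2, C11-O2 is further along than O2-H2.

Setting the two saddle points side by side, starting from the peracid part, the two paths are about the same in the share of its change in bond order that H2-O5 has made, the share of its change in bond order that O2-H2 has made, the share of its change in bond order that O2-O3 has made, the charge on O2, the charge on H2, the charge on O3 and the charge on O5, all at the transition state.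

Next, the carbons of the attacked double bond. Path 1 has a charge of -0.22 e on C1 at the transition state of path 1 and a charge of 0.00 e on C4. Path 2 has a charge of -0.11 e on C12 at the transition state of path 2 and a charge of -0.12 e on C11.

Past the saddle points, on to the two product pairs: the reaction energy in electronic energy between the separate, relaxed molecules of the two sides at ωB97M-V/def2-TZVP//B3LYP-D3(BJ)/def2-SVP in the gas phase on path 2, -45.9 kcal/mol, is higher than that on path 1, -49.6 kcal/mol. Then a second pair of barriers to keep beside the first: the barrier in electronic energy above the separated molecules at B3LYP-D3(BJ)/def2-SVP in the gas phase on path 2, 15.2 kcal/mol, is higher than that on path 1, 11.8 kcal/mol.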